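Two bonds have to be made in `CC[N+:6](=[CH2:7])[O-:9].C/[CH:2]=[CH:3]\C1OCCO1>>CC[N:6]1[CH2:7][C@@H:3](C2OCCO2)[C@@H:2](C)[O:9]1`: C7-C3 and O9-C2. Two double bonds go: C7-N6 drops to a single bond, and C3-C2 drops to a single bond. As drawn, from left to right, this step is a 1,3-dipolar cycloaddition of a nitrone to an alkene.

Take nothing on trust, and begin with what the drawing itself allows. In `[CH2:7]=[N+:6]([O-:9])CC`, C7 is the methylene end, N6 carries the ethyl group and the formal positive charge, and O9 carries the formal negative charge. In `C/[CH:2]=[CH:3]\C1OCCO1`, C2 carries the methyl group and C3 carries a five-membered ring with two oxygens. Each new bond joins one end of the chain C7, N6, O9 to one alkene carbon: C7 goes to C3, and O9 goes to C2. In `CC[N:6]1[CH2:7][C@@H:3](C2OCCO2)[C@@H:2](C)[O:9]1`, the atoms N6, C7, C3, C2 and O9 make up a new five-membered ring, and O9 stays bonded to N6. Read the two sides with suspicion: the formal charges on N6 and O9 are gone on the right, and the ring with two oxygens stays on C3 untouched. The path followed here is the endo one, with the methyl group as its reference.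

In what follows, energies are given in electronic energy at B3LYP-D3(BJ)/def2-SVP in the gas phase and a barrier is counted from the complex of the two partners, unless something else is named. Likewise, bond orders are Wiberg bond orders in the IAO basis.

The atoms to watch are C7 and C3, with O9 and C2 as the other pair. How far apart do they stand at the near end of the stretch in which the bonds change? At 2% of the stretch of the path in which the bonds change, the electronic energy at B3LYP-D3(BJ)/def2-SVP in the gas phase is 4.4 kcal/mol above the complex of the two partners, with C7-C3 at 2.76 Å (bond order 0.05), O9-C2 at 2.58 Å (0.06).

Where does the transition state lie? The transition state is reached at 50% of the stretch of the path in which the bonds change.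

How high is it? The calculation gives a 13.7 kcal/mol barrier in electronic energy above the complex of the two partners at B3LYP-D3(BJ)/def2-SVP in the gas phase. Beside it stands a 17.0 kcal/mol barrier in electronic energy above the complex of the two partners at ωB97M-V/def2-TZVP//B3LYP-D3(BJ)/def2-SVP in the gas phase.

And how far have the bond changes come at the transition state? Judged by how far the bond changes have come at the transition state, 38% on average (under 40% early, over 60% late), the transition state is early; the per cent of the stretch says where it lies on the way, which is another measure. The path runs in one stage.

The pairs to check again are C7 with C3 and O9 with C2. What separates them beyond the transition state, and where does the energy stand there? At 98% of the stretch of the path in which the bonds change, the electronic energy at B3LYP-D3(BJ)/def2-SVP in the gas phase is 16.4 kcal/mol below the complex of the two partners, with C7-C3 at 1.60 Å (bond order 0.93), O9-C2 at 1.60 Å (0.85). Careful: the path goes on beyond the point at 98% of that stretch: the energy there is still 7.1 kcal/mol above the minimum at the product end of the path. For the whole step the calculation finds a reaction energy that comes to -23.5 kcal/mol in electronic energy between the minima at the two ends of the path at B3LYP-D3(BJ)/def2-SVP in the gas phase.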